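Which groups sit at the reacting atoms of `[CH:7]#[N+:4][NH-:1].CS[C:9]#[C:8]C>>CS[c:9]1[cH:7][n:4][nH:1][c:8]1C`? The nitrile imine `[CH:7]#[N+:4][NH-:1]` carries one hydrogen on C7 and one on N1. Between these two atoms stands N4, which bears the positive formal charge, while the negative formal charge lies on N1. In the alkyne `C[C:8]#[C:9]SC`, a methylthio group sits on C9 and a methyl group on C8.

The step drawn here, read from left to right, is a 1,3-dipolar cycloaddition of a nitrile imine to an alkyne.

Which bonds are new on the product side, and which are gone? C7-C9 forms and N1-C8 forms, joining the two ends of one molecule to the two ends of the other. No bond breaks.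

What stands on the right? The product, `CS[c:9]1[cH:7][n:4][nH:1][c:8]1C`, is one neutral molecule with a five-membered ring made up of C7, N4, N1, C8 and C9. The triple bonds C7-N4 and C9-C8 of the two reactants stand in it as ring bonds.

Reaction energies are differences between the separate, relaxed molecules of the two sides; electronic energies in the gas phase are used throughout; the geometries come from B3LYP-D3(BJ)/def2-SVP and stay the same at both levels.

From M06-2X/def2-TZVP to ωB97M-V/def2-TZVP this step's reaction energy goes from -105.9 kcal/mol to -110.1 kcal/mol, a shift of -4.2 kcal/mol.

Within the class, over 384 counted steps, the median shift is -4.0 kcal/mol and eight of ten fall between -5.1 kcal/mol and -3.1 kcal/mol; this step is among those counted and lies inside that span.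

On a further step of the class, the class's rule gives that step's reaction energy at ωB97M-V/def2-TZVP as the one at M06-2X/def2-TZVP less 4.0 kcal/mol, give or take 1.1 kcal/mol, as far as that span reaches from the median; the margin is on the shift between the two levels alone, not on how accurate either level is.

Worked on this step, -105.9 kcal/mol less 4.0 kcal/mol makes -109.9 kcal/mol, where ωB97M-V/def2-TZVP gives -110.1 kcal/mol; the difference, 0.2 kcal/mol, is inside the margin.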